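`c1cc[n:6]cc1.CC[C@@H:1](C)[Cl:3]`

C1 is a carbon with four different groups on it: a hydrogen, a methyl group, an ethyl group and the chlorine Cl3. The other partner is pyridine, a six-membered ring with one nitrogen and no substituent. That nitrogen is N6, and its two neighbours are ring carbons. The reaction as drawn is `c1cc[n:6]cc1.CC[C@@H:1](C)[Cl:3]>>CC[C@H:1](C)[n+:6]1ccccc1.[Cl-:3]`. Both partners are neutral on the left. On the right, N6 carries a positive formal charge and Cl3 stands alone as chloride. C1 keeps its hydrogen, its methyl group and its ethyl group, with N6 in the place of Cl3. N6-C1 forms and C1-Cl3 breaks.

As drawn, from left to right, this step is a Menshutkin-type alkylation of an azine at nitrogen by an alkyl halide.

What should one look for from these structures alone? The forecaster reasoned that the two alkyl groups on C1 would raise the barrier above that of a primary halide. The forecaster thought a continuum could only partly stabilise a transition state in which charge separates. The forecaster argued that chloride was a good leaving group but that the carbon-chlorine bond was reasonably strong. Both bonds should then change together, neither ahead of the other. The forecaster judged the nucleophile to be only moderately strong, and it pictured the transition state as central. The path should run through one saddle with no intermediate, in one stage.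

The energies and bonds come next. Barriers are counted from the complex of the two partners; the geometries were optimised in that medium too; unless something else is named they are given in electronic energy, in a conductor-like polarizable continuum model of acetonitrile, at B3LYP-D3(BJ)/ma-def2-SVP (with p functions on hydrogen). By bond order is meant the Wiberg bond order in the IAO basis, by charge the IAO charge.

The bonds to look at are N6-C1 and C1-Cl3. At 3% of the stretch of the path in which the bonds change the electronic energy at B3LYP-D3(BJ)/ma-def2-SVP (with p functions on hydrogen) in a conductor-like polarizable continuum model of acetonitrile is 7.5 kcal/mol above the complex of the two partners, with N6-C1 at 2.75 Å (bond order 0.03), C1-Cl3 at 2.02 Å (0.80).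

Where does the transition state lie? The transition state comes at 40% of the stretch of the path in which the bonds change. The blind forecast that the transition state would be central holds: judged by how far the bond changes have come, the transition state is central.

How high is that saddle? The calculation gives a 15.8 kcal/mol barrier in electronic energy above the complex of the two partners at B3LYP-D3(BJ)/ma-def2-SVP (with p functions on hydrogen) in a conductor-like polarizable continuum model of acetonitrile. Beside it stands a 22.9 kcal/mol barrier in electronic energy above the complex of the two partners at ωB97M-V/def2-TZVP//B3LYP-D3(BJ)/ma-def2-SVP (with p functions on hydrogen) in a conductor-like polarizable continuum model of acetonitrile. The blind forecast of 26.0 kcal/mol for the barrier in electronic energy above the complex of the two partners at B3LYP-D3(BJ)/ma-def2-SVP (with p functions on hydrogen) in a conductor-like polarizable continuum model of acetonitrile came out 10.2 kcal/mol too high.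

Do N6-C1 and C1-Cl3 change together, or one after the other? C1-Cl3 reaches half of its change at 34% of the stretch of the path in which the bonds change, and N6-C1 reaches half of its change at 63% of that stretch. The blind forecast that the two bonds would change together along the path does not hold: along the path N6-C1 lags behind C1-Cl3.

How many stages does the path have? The forecast that the path would run in one stage holds: the path runs in one stage.

The remaining point again concerns N6-C1 and C1-Cl3. At 100% of the stretch of the path in which the bonds change the electronic energy at B3LYP-D3(BJ)/ma-def2-SVP (with p functions on hydrogen) in a conductor-like polarizable continuum model of acetonitrile is 8.9 kcal/mol below the complex of the two partners, with N6-C1 at 1.67 Å (bond order 0.82), C1-Cl3 at 3.13 Å (0.02).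

At 100% of that stretch the path is not yet at its end: the energy there lies 14.2 kcal/mol above the minimum at the product end of the path. The step has a -23.1 kcal/mol reaction energy in electronic energy between the minima at the two ends of the path at B3LYP-D3(BJ)/ma-def2-SVP (with p functions on hydrogen) in a conductor-like polarizable continuum model of acetonitrile. On the same geometries the more reliable ωB97M-V/def2-TZVP gives this step a reaction energy of -15.8 kcal/mol.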